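`[C:6]1([C:4](Nc2ccc([N+](=O)[O-])cc2)=[O:2])([O:8]C=O)[CH2:1][CH2:3][CH2:5][CH2:9][CH2:7]1`

The moving part is the ring C6-C1-C3-C5-C9-C7, shown here in its molecule: `[C:6]1([C:4](Nc2ccc([N+](=O)[O-])cc2)=[O:2])([O:8]C=O)[CH2:1][CH2:3][CH2:5][CH2:9][CH2:7]1`. No bond forms or breaks: this is a cyclohexane ring leaving its chair. C6 carries both substituents: O8 is the ester oxygen of a formate, and C4 is the carbonyl carbon of an amide whose nitrogen holds a nitrophenyl ring. The rest of the ring is plain methylene: C1, C3, C5, C9 and C7. The neural network potential OrbMol v2 yielded geometries and energies. How do the groups stand at the outset? In the chair, O8 on C6 is equatorial and C4 on C6 is axial. The path starts from this chair, which need not be the lower one. Where does the path lead? The two minima are a chair and a twist-boat. Take the forecast next, made from the drawing and the motion alone.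

The forecaster took the parent ring as a baseline: leaving the chair meant passing a half-chair with several eclipsed bonds and then settling into a twist-boat, and the question was how the pair of groups on C6 shifted those costs. In the forecaster's view, the amide carbonyl carbon C4, sitting axial, pressed on the axial hydrogens at C3 and C9, though the amide could turn its face to limit this, and part of that strain was expected to ease as the ring flattened, lowering both the barrier and the end energy a little against the parent. The forecaster also reasoned that the fully substituted C6 widened the outer angle and pinched the ring angle, which should ease torsional distortion near C6, while eclipsing a substituent on C6 with ring hydrogens cost more than eclipsing hydrogen and limited the gain. The amide hydrogen, the forecaster judged, could stay in contact with O8 or the formyl oxygen throughout, as the arrangement of C4-C6-O8 was local and hardly depended on ring shape. The nitrophenyl group was taken for a remote spectator that only made the amide hydrogen more acidic. The forecast therefore settled on a barrier slightly below the parent's and a twist-boat somewhat above the start.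

Now for the calculation. The potential aims to copy ωB97M-V/def2-TZVPD. Watch the ring first: in the chair the total pucker of the ring is 0.56 Å, at the transition state 0.57 Å, in the twist-boat 0.78 Å. And the amide side? The group joined through C6-C4 turns as well. Gas-phase electronic energy is meant, measured from the starting minimum, save where noted. What does the climb cost? It costs a 10.6 kcal/mol barrier in electronic energy. The path was followed from a single starting conformer. Add the thermal terms and you get a barrier of 10.8 kcal/mol in free energy at 298 K, low modes after Grimme. How did the forecast do? The guess of 9.8 kcal/mol for the barrier in electronic energy proved 0.8 kcal/mol too low. And the end point? Counted from the start, the final form is 4.4 kcal/mol higher in electronic energy. In free energy at 298 K, end minus start is 4.4 kcal/mol. Above the final form you find a return barrier of 6.2 kcal/mol in electronic energy. For the end minus the start in electronic energy the guess was 4.9 kcal/mol, 0.5 kcal/mol too high. This is the first leg of a ring inversion; the way on to the other chair was not computed.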